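How high is the barrier for this step, and how close do the two reacting carbons sit at the saddle point?

The step as drawn: `CN(c1nc2c(s1)cc(O)cc2)C(=O)c1[c:8]c(OC[CH:5]=[CH2:4])c(F)cc1>>CN(C(=O)c1[c:8]2c(c(F)cc1)OC[CH:5][CH2:4]2)c1nc2ccc(cc2s1)O`.

This is a six-membered ring closure by an aryl radical on an allyl group.

Reading the structures: in the reactant, C8 is the radical carbon of the benzene ring, flanked by the ring carbon holding the ether oxygen and the ring carbon holding the amide carbonyl. Fluorine sits on the next ring carbon beyond the ether oxygen. The allyl group hangs off that oxygen, with C5 as its inner alkene carbon and C4 as its terminal methylene. One bond forms, C4-C8, and none breaks as drawn. C4-C5 drops to a single bond, and the radical centre of the product sits on C5, inside the new ring.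

Two questions for the saddle point. How long is C4-C8 there? And how much has C4-C5 stretched? For reference, the alkene of the reactant has C4-C5 at 1.32 Å at the path's reactant end. The optimised saddle point has C4-C8 at 2.34 Å at the saddle and a C4-C5 distance of 1.35 Å at the saddle point. On the product side, the calculation shows C4-C8 of length 1.51 Å at the end of the path and a C4-C5 distance of 1.48 Å in the path's last minimum.

Now the energy: barriers start from the minimum on the reactant side, as gas-phase electronic energy. OrbMol v2 (a neural network potential) yielded both energies and geometries. So how high is the climb? The calculation puts a 5.7 kcal/mol barrier on this step. And what about the product side? The two minima are separated by a reaction energy of -37.1 kcal/mol from start to end of the path. One starting conformer underlies the barrier. The potential aims to copy ωB97M-V with def2-TZVPD.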